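`CC(=O)/[CH:5]=[N+:6](\C)[CH2-:2].C/[CH:8]=[CH:7]\OC(F)(F)F`

Bonds to make: C5-C7 and C2-C8, in this reaction: `CC(=O)/[CH:5]=[N+:6](\C)[CH2-:2].C/[CH:8]=[CH:7]\OC(F)(F)F>>CC(=O)[C@@H:5]1[N:6](C)[CH2:2][C@@H:8](C)[C@H:7]1OC(F)(F)F`. The step drawn here, read from left to right, is a 1,3-dipolar cycloaddition of an azomethine ylide to an alkene. Nothing is drawn as breaking. C7-C8 and C5-N6 each drop to a single bond, and the two new bonds close a ring.

Reading the left side atom by atom. The ylide is `[CH2-:2]/[N+:6](C)=[CH:5]/C(C)=O`. Its C2 is a methylene end carrying the formal negative charge, bonded to N6. N6 carries the formal positive charge and a methyl group, and it is double-bonded to C5. C5 has one hydrogen and the acetyl group. The alkene is `C/[CH:8]=[CH:7]\OC(F)(F)F`, with C7 and C8 joined by the double bond. C7 carries one hydrogen and the trifluoromethoxy group, attached through oxygen. C8 carries one hydrogen and a methyl group. As drawn, that methyl group and the oxygen stand on the same side of the double bond.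

Pairing: C5 bonds to C7, the carbon with the oxygen, and C2 bonds to C8, the carbon with the methyl group. Walking round the new ring on the right side: N6, C2, C8, C7, C5, and back to N6. The drawn product holds a five-membered ring with one nitrogen atom in it. Stereocentres are marked at C5, C7 and C8. The acetyl group stays on C5, the trifluoromethoxy group on C7 and the methyl group on C8. The transition state on this path is exo, with methyl as the reference group, and s-cis at the carbonyl group on C5.

Things to chase along the path, one at a time. Conventions for these notes: unless the sentence names something else, read every energy as electronic energy at B3LYP-D3(BJ)/def2-SVP in the gas phase and every barrier as measured from the complex of the two partners. Also, by bond order is meant the Wiberg bond order in the IAO basis, by charge the IAO charge.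

Look at C5-C7 and C2-C8: at 26% of the stretch of the path in which the bonds change, the electronic energy at B3LYP-D3(BJ)/def2-SVP in the gas phase is 6.5 kcal/mol above the complex of the two partners, with C5-C7 at 2.61 Å (bond order 0.12), C2-C8 at 2.52 Å (0.15).

Where does the transition state lie? The transition state comes at 42% of the stretch of the path in which the bonds change. How high is the saddle point? The calculation gives a barrier that comes to 8.4 kcal/mol above the complex of the two partners, in electronic energy at B3LYP-D3(BJ)/def2-SVP in the gas phase, beside a barrier that comes to 10.3 kcal/mol above the complex of the two partners, in electronic energy at ωB97M-V/def2-TZVP//B3LYP-D3(BJ)/def2-SVP in the gas phase. How far have the two forming bonds come at the transition state? Early or late is judged here by the bond orders: on average the two forming bonds have come 29% of their way at the transition state (early under 40%, late over 60%), which makes it early; the place on the way, in per cent of the stretch, is a second measure. The path runs in one stage.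

On the other side of the saddle point, read C5-C7 and C2-C8 again: at 96% of the stretch of the path in which the bonds change, the electronic energy at B3LYP-D3(BJ)/def2-SVP in the gas phase is 29.4 kcal/mol below the complex of the two partners, with C5-C7 at 1.77 Å (bond order 0.85), C2-C8 at 1.57 Å (0.96). The path goes on beyond the point at 96% of that stretch: the energy there is still 12.4 kcal/mol above the minimum at the product end of the path. For the whole step, the calculation finds a reaction energy of -41.8 kcal/mol between the minima at the two ends of the path, in electronic energy at B3LYP-D3(BJ)/def2-SVP in the gas phase. For steps of this kind the more reliable ωB97M-V/def2-TZVP puts the reaction energy about 9 kcal/mol lower than B3LYP-D3(BJ)/def2-SVP does, which would make it about -51 kcal/mol for this step.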